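`CCC[C:2](=[O:10])[CH:3]=[C:7]=[O:1].C[C:8]#[CH:4]`

A propyl group sits on C2, the ketone carbon of `CCC[C:2](=[O:10])[CH:3]=[C:7]=[O:1]`, and C2 carries O10 as its carbonyl oxygen. Next to C2 stands C3, a carbon with one hydrogen, doubly bonded to C7, the central carbon of the ketene unit, and C7 is in turn doubly bonded to O1. In the alkyne `C[C:8]#[CH:4]`, a methyl group sits on C8 and one hydrogen on C4, the terminal carbon. The step as a whole reads `CCC[C:2](=[O:10])[CH:3]=[C:7]=[O:1].C[C:8]#[CH:4]>>CCC[c:2]1[o:10][c:8](C)[cH:4][c:7](=[O:1])[cH:3]1`. As drawn, from left to right, this step is a [4+2] cycloaddition of an alpha-oxoketene with an alkyne to a 4H-pyran-4-one.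

The alpha-oxoketene brings a chain of four atoms to the new ring, O10, C2, C3 and C7, and the alkyne brings the two atoms C8 and C4. Each end of the chain meets one alkyne carbon. At one end, O10-C8 forms, joining the ketone oxygen to the alkyne carbon that carries the methyl group. At the other end, C7-C4 forms, joining the central ketene carbon to the alkyne carbon that carries the hydrogen. Within the chain, the drawn bonds shift by one place: O10-C2 drops to a single bond, C2-C3 rises to a double bond, and C3-C7 drops to a single bond. C8-C4, drawn as a triple bond in the alkyne, is a double bond in the product. O1 takes on no new partner and stays on C7 as a carbonyl oxygen. The new ring has six members, with O10 as its one ring oxygen, the propyl group on C2, the methyl group on C8, and the carbonyl group on C7, across the ring from O10.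

Barriers from the separated molecules, in electronic energy, in the gas phase, on geometries optimised at B3LYP-D3(BJ)/def2-SVP. The barrier of this step: 18.4 kcal/mol at B3LYP/def2-SVP; 12.2 kcal/mol at B3LYP-D3(BJ)/def2-SVP; the move, -6.2 kcal/mol. The 127 steps of its class computed alike show -6.0 kcal/mol in the median for that change, eight of ten between -6.9 kcal/mol and -5.2 kcal/mol: this step lies inside that span. For a next step of this class computed alike: add the class's median to the barrier at B3LYP/def2-SVP and allow for 0.9 kcal/mol: in eight of ten or more of these steps the sum lay that near the barrier at B3LYP-D3(BJ)/def2-SVP. For this step the sum is 12.4 kcal/mol and the barrier at B3LYP-D3(BJ)/def2-SVP 12.2 kcal/mol: 0.2 kcal/mol apart, within the allowance; with nothing added the two barriers lie 6.2 kcal/mol apart; this step is itself among the 127 steps counted. With the geometries unchanged, a better level, ωB97M-V/def2-TZVP, gives this step a barrier of 19.7 kcal/mol.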